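`CC[C:9](=O)[CH:2]=[O:3]`

The ring of three atoms in which the bonds change, C9, C2 and O3 at the saddle point, belongs to the step `CC[C:9](=O)[CH:2]=[O:3]>>CC[C:9](=O)[O+:3]=[CH-:2]`. What changes in this step is this: a carbon-oxygen bond forms and a carbon-carbon bond breaks; the class of this step holds steps that start from one molecule, taken from two public data sets and computed anew, that share one pattern of such changes with it. The sorting looks at the changing bonds and at which of them share an atom, at nothing beyond in the molecule; the members hold up to 9 non-hydrogen atoms. The reactant is an open chain of four carbons with two carbonyl groups on neighbouring atoms. C9 is the ketone carbon: it carries an ethyl group, a doubly bonded oxygen and the single bond to C2. That oxygen is a different atom from O3 and has no label in the drawing. C2 is the aldehyde carbon: it carries one hydrogen and the double bond to O3. The hydrogen at C2 is the only hydrogen on either of the two carbonyl carbons, and C9 carries none. As drawn, the reactant has no formal charge on any atom, and O3 has no bond to C9. The step joins O3 to C9: C9-O3 forms, and C9-C2 breaks. What is new in the product is an oxygen link between the former carbonyl carbons: O3 bears C9 and C2 and a formal positive charge, and C2, whose sole heavy-atom neighbour is now O3, bears a formal negative charge beside its hydrogen. One level throughout, B3LYP-D3(BJ)/def2-SVP, geometries and harmonic frequencies included; 298.15 K, an ideal gas at 1 atm; in this class one molecule passes through the saddle point; each barrier is taken from the minimum at the reactant end of the path. The Gibbs free energy of activation is the electronic barrier plus the changes in zero-point energy and thermal enthalpy, plus the entropy term, which is minus the temperature times the change in entropy. In electronic energy the barrier is 67.8 kcal/mol, in free energy 66.7 kcal/mol: this step's correction comes to -1.1 kcal/mol. 44 of this class's steps give a median correction of -2.0 kcal/mol; their middle four fifths span -2.9 kcal/mol to -1.0 kcal/mol; the step told here lies inside that range. Taking 2.0 kcal/mol off the electronic barrier of each of these steps gave the one in free energy to within 1.0 kcal/mol in at least four cases in five: the margin to keep. On this step the rule predicts 65.8 kcal/mol, the calculation finds 66.7 kcal/mol, 0.9 kcal/mol away, inside the margin.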